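`COC(=O)[C:9]1=[C:5]([Si](C)(C)C)[O:4][C:3](=[O:8])[C:6]1=[O:10]`

Two bonds have to break and none forms: O4-C3 and C3-C6. Both belong to the five-membered ring of the reactant, whose atoms run C9, C5, O4, C3, C6, and both end at C3, the carbon that bears O8 as its carbonyl oxygen. C5 carries the trimethylsilyl group, C9 the methyl ester group, and C6 a carbonyl oxygen of its own, O10. The reaction as drawn is `COC(=O)[C:9]1=[C:5]([Si](C)(C)C)[O:4][C:3](=[O:8])[C:6]1=[O:10]>>COC(=O)[C:9]([C:5]([Si](C)(C)C)=[O:4])=[C:6]=[O:10].[C-:3]#[O+:8]`. The step drawn here, read from left to right, is a loss of carbon monoxide from a furan-2,3-dione to an alpha-oxoketene.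

C3 and O8 leave as carbon monoxide, and the rest of the ring becomes an open chain. C9-C5 drops to a single bond. O4-C5 rises to a double bond, and so does C6-C9, while C3-O8 rises to a triple bond. The atoms C9, C6 and O10 make up the ketene unit of the product.

The saddle point and the minima on both sides were optimised at B3LYP-D3(BJ)/def2-SVP, and PBE0-D3(BJ)/def2-TZVP and ωB97X-D/def2-TZVP enter as single points on those geometries. How high is the saddle point on the way to the two products? How far does that figure differ from one level to the next? And what does the reaction energy come to at each level?

Unless something else is named, an energy here is an electronic energy at B3LYP-D3(BJ)/def2-SVP in the gas phase, and a barrier is counted from the reactant at its lowest located minimum. Opening the ring and expelling carbon monoxide takes a 29.4 kcal/mol barrier in electronic energy above the reactant at its lowest located minimum at B3LYP-D3(BJ)/def2-SVP in the gas phase. A single point supplies a 34.1 kcal/mol barrier in electronic energy above the reactant at its lowest located minimum at PBE0-D3(BJ)/def2-TZVP//B3LYP-D3(BJ)/def2-SVP in the gas phase. Another single point supplies a 32.4 kcal/mol barrier in electronic energy above the reactant at its lowest located minimum at ωB97X-D/def2-TZVP//B3LYP-D3(BJ)/def2-SVP in the gas phase.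

Now the energy of the two products against that of the ring. The step comes with a 22.6 kcal/mol reaction energy in electronic energy between the separate, relaxed molecules of the two sides at B3LYP-D3(BJ)/def2-SVP in the gas phase. Next stands a 25.4 kcal/mol reaction energy in electronic energy between the separate, relaxed molecules of the two sides at PBE0-D3(BJ)/def2-TZVP//B3LYP-D3(BJ)/def2-SVP in the gas phase. The remaining single point returns a 17.7 kcal/mol reaction energy in electronic energy between the separate, relaxed molecules of the two sides at ωB97X-D/def2-TZVP//B3LYP-D3(BJ)/def2-SVP in the gas phase.

What remains is the size of the shifts in the barrier, taken in the same order of levels. In electronic energy in the gas phase, the change from B3LYP-D3(BJ)/def2-SVP to PBE0-D3(BJ)/def2-TZVP//B3LYP-D3(BJ)/def2-SVP raises the barrier, counted from the reactant at its lowest located minimum, by 4.7 kcal/mol. In electronic energy in the gas phase, the change from B3LYP-D3(BJ)/def2-SVP to ωB97X-D/def2-TZVP//B3LYP-D3(BJ)/def2-SVP raises the barrier, counted from the reactant at its lowest located minimum, by 3.0 kcal/mol.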